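`C=[C:4]1[C:5](=O)[NH:8][CH2:2]1`

The bonds that change are C4-C5, C2-N8, C2-C4 and C5-N8, in the reaction `C=[C:4]1[C:5](=O)[NH:8][CH2:2]1>>C=[C:4]=[CH2:2].O=[C:5]=[NH:8]`. The class of this step gathers steps that start from one molecule, drawn from two public data sets and recomputed at one level, in each of which, as here, a carbon-carbon bond breaks, a carbon-nitrogen bond breaks, a carbon-carbon single bond becomes a double bond and a carbon-nitrogen single bond becomes a double bond. In the steps of one class the same bonds change and the same ones share an atom; the members have at most 9 non-hydrogen atoms.

What is the starting molecule? It is a lactam: a ring of four atoms, running from C4 to C5 to N8 to C2 and back to C4, with the amide unit in the ring and a methylene group outside it.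

What sits at the reacting atoms? C5 is the carbonyl carbon and bears the oxygen by a double bond. N8 bears one hydrogen. C2 bears two hydrogens. C4 bears no hydrogen; it carries the exocyclic methylene group by a double bond and stands between C2 and C5 in the ring.

Which bonds are lost, and which gain? C4-C5 breaks, and C2-N8 breaks; these two lie on opposite sides of the ring, so the ring opens into two fragments. C2-C4 rises to a double bond, and C5-N8 rises to a double bond.

What is new in the products? Two molecules stand where one stood. One is allene, whose C4 bears double bonds to C2 and to the methylene carbon, and whose C2 is a methylene end. The other is isocyanic acid, whose C5 bears double bonds to the oxygen and to N8, and whose N8 bears the hydrogen.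

The two barriers are taken from the minimum at the reactant end of the path; one level serves throughout, B3LYP-D3(BJ)/def2-SVP in the gas phase, for geometries and harmonic frequencies too; in this class one molecule passes through the saddle point. The zero-point energy is the vibrational energy left at absolute zero; the saddle point's share less the starting point's is added to the electronic barrier. -3.5 kcal/mol: that is the correction of this step, whose barrier is 62.0 kcal/mol in electronic energy and 58.5 kcal/mol with zero-point energy. Counted over 77 of the class's steps, the correction has a median of -3.1 kcal/mol; the middle four fifths reach from -3.9 kcal/mol to -1.9 kcal/mol; the step told here lies inside that range. For a further step of the class: its electronic barrier less 3.1 kcal/mol, margin 1.2 kcal/mol: enough in at least four of five counted steps. For this step the median correction gives 58.9 kcal/mol, the computed barrier 58.5 kcal/mol: a gap of 0.4 kcal/mol, inside the margin.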